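`O=C[C:8]([CH:5]=[CH2:6])=[CH2:3].CN(C)C(=O)C[CH:1]=[O:4]`

One group changes between our two structures: the substituent on C8 of the diene is formyl in one member and chloro in the other, and everything else stays as drawn. Let us put the formyl reaction on the board: `O=C[C:8]([CH:5]=[CH2:6])=[CH2:3].CN(C)C(=O)C[CH:1]=[O:4]>>CN(C)C(=O)C[C@H:1]1[CH2:6][CH:5]=[C:8](C=O)[CH2:3][O:4]1`. The chloro member takes `C=CC(=C)Cl` as its diene, with the same partner, `CN(C)C(=O)CC=O`.

We read the drawing now. Two bonds form, C6-C1 and C3-O4. These new bonds close a six-membered ring through C1, C6, C5, C8, C3 and O4. C1-O4 drops to a single bond, C6-C5 and C8-C3 each drop to a single bond, and C5-C8 rises to a double bond.

Where does the varied group sit? C8 is an end of neither new bond. It stands next to C3, an atom that gains a bond, and C5 lies on its other side.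

That leaves us with open questions. How high is the barrier with each group? What do the two transition states look like, bond by bond? Where does each reaction end?

We fix our convention for energies here: unless something else is named, barriers are counted from the separated molecules and given in electronic energy, in the gas phase, at ωB97M-V/def2-TZVP//B3LYP-D3(BJ)/def2-SVP. Each member's transition state is the exo one; the endo paths are not compared here. On the barrier itself, from the chloro member to the formyl member the barrier in electronic energy above the separated molecules at ωB97M-V/def2-TZVP//B3LYP-D3(BJ)/def2-SVP in the gas phase goes down by 8.5 kcal/mol, from 28.2 kcal/mol to 19.7 kcal/mol.

Now we turn to the transition states. Where along the path do they stand? The transition state is central in both members.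

To talk about progress we need a scale: bond orders are Wiberg bond orders in the IAO basis, at B3LYP-D3(BJ)/def2-SVP. The group on C8 stands beside C3. Our next question is how far C3-O4 has come in each member. Then comes C6-C1, at the other end of the diene, and then the mean of the two. In the calculation, the two members are about the same in the mean share of their change in bond order that the two forming bonds have made, the share of its change in bond order that C6-C1 has made and the share of its change in bond order that C3-O4 has made, all at the transition state.

How evenly do the two new bonds change? Here we write down a synchronicity of 0.95 at the transition state of the formyl member, and beside it a synchronicity of 0.90 at the transition state of the chloro member.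

Both reactions end in a six-membered ring with the group still on C8, and we compare those end points: the reaction energy in electronic energy between the separate, relaxed molecules of the two sides at ωB97M-V/def2-TZVP//B3LYP-D3(BJ)/def2-SVP in the gas phase for the chloro member, -29.1 kcal/mol, is higher than that for the formyl member, -33.2 kcal/mol.

Finally we set the two barriers side by side again, from the calculation that supplied the geometries: the barrier in electronic energy above the separated molecules at B3LYP-D3(BJ)/def2-SVP in the gas phase for the formyl member, 13.4 kcal/mol, is lower than that for the chloro member, 22.7 kcal/mol.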